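Bonds to track in `FC(F)(F)[C:3]#[C:7][CH2:8][B:6]1OCCO1.C[CH:1]=[O:4]>>C[C@H:1]([C:3](C(F)(F)F)=[C:7]=[CH2:8])[O:4][B:6]1OCCO1`: C3-C1 forms, B6-O4 forms, C8-B6 breaks. As drawn, from left to right, this step is a propargylboration of an aldehyde, in which the far end of the triple bond takes the carbonyl carbon over a ring of six. Partner A is `FC(F)(F)[C:3]#[C:7][CH2:8][B:6]1OCCO1`, which bears C3, B6, C7 and C8, and partner B is `C[CH:1]=[O:4]`, which bears C1 and O4.

Now the drawn structures around those bonds. C3 carries the trifluoromethyl group and sits at the far end of the triple bond from C8. C8 is a methylene end holding boron. C1 carries a methyl group and a hydrogen, and O4 is its carbonyl oxygen. B6 sits in a ring of five atoms, with two oxygens and two carbons, and keeps that ring through the step. Beyond the three main bonds, C7-C8 rises to a double bond and O4-C1 drops to a single bond, and in the product C7 carries two double bonds.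

Open points: does oxygen reach boron ahead of the new carbon-carbon bond? Does everything happen in one passage, or does the path pause somewhere? Which partner gives electrons?

The reacting atoms make a ring of six atoms at the saddle point, a structure with a single imaginary frequency of 304i cm-1. Its geometry has lengths of 2.23 Å for C3-C1 and 1.51 Å for B6-O4 and 1.79 Å for C8-B6 at the transition state.

For measuring progress: the bond orders are of Wiberg's kind, in the IAO basis and the charges are IAO charges, at B3LYP-D3(BJ)/def2-SVP. How far has each bond come? B6-O4 has covered 65% of the way to its product bond order at the transition state. C3-C1 has covered 30% of the way to its product bond order. C8-B6 has covered 35% of the way to its product bond order. On average the three forming and breaking bonds stand at 43% of their change in bond order. The old triple bond and the old single bond of the chain stand at a C3-C7 bond order of 2.37 and a C7-C8 bond order of 1.31.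

On the sequence, along the path B6-O4 changes before C3-C1, and along the path B6-O4 changes before C8-B6. For the other two, along the path C8-B6 and C3-C1 change together. Along the path the bonds change in one stage, and the saddle point is central.

Back to the electrons: partner B has given up 0.16 e of charge at the transition state, and partner A has taken up 0.16 e of charge at the transition state.

How high is the climb? Energies are given in electronic energy at ωB97M-V/def2-TZVP//B3LYP-D3(BJ)/def2-SVP in the gas phase and a barrier is counted from the complex of the two partners, unless something else is named. The calculation gives a 13.7 kcal/mol barrier in electronic energy above the complex of the two partners at ωB97M-V/def2-TZVP//B3LYP-D3(BJ)/def2-SVP in the gas phase. A check on the medium: going from the gas phase to the SMD (solvation model based on density) continuum model of toluene at B3LYP-D3(BJ)/def2-SVP, in electronic energy, moves the barrier, counted from the complex of the two partners, by 0.2 kcal/mol: the two values count as about the same.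

Where does the step end? It closes with a reaction energy that comes to -35.6 kcal/mol in electronic energy between the minima at the two ends of the path at ωB97M-V/def2-TZVP//B3LYP-D3(BJ)/def2-SVP in the gas phase.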